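Here is the step as drawn: `O=c1c2cc(-c3ccc(Cl)cc3)cn2ncn1-c1ccc(N2CC([OH:4])C2)nc1.CC(C)[C:9](=O)[n+:6]1ccc(N2CCCC2)cc1.CC(=O)[O-:8]>>CC(C)[C:9](=O)[O:4]C1CN(c2ccc(-n3cnn4cc(-c5ccc(Cl)cc5)cc4c3=O)cn2)C1.CC(=O)[OH:8].c1c[n:6]ccc1N1CCCC1`. I need O4-C9 to form and H4-O8 to form. I need C9-N6 to break and O4-H4 to break. What happens here is an acyl transfer from an acyl pyridinium ion to an alcohol, with a carboxylate taking the proton. Three molecules take part: the substrate, the isobutyryl pyrrolidinopyridinium and the acetate.

Now the neighbours. O4 is the hydroxyl oxygen of the substrate, and H4 is bonded to it. The carbon bearing O4 belongs to a four-membered ring with one nitrogen. That ring nitrogen is bonded to a pyridine ring. C9 is a carbonyl carbon. It carries an isopropyl group and N6. N6 is the ring nitrogen of the pyridinium and bears the formal plus charge. A pyrrolidine ring stands on the carbon opposite N6. O8 is an oxygen of the acetate and bears the formal minus charge.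

On the right side, the ester group joins O4 to C9. The former H4 is bonded to O8 in acetic acid. N6 is a neutral pyridine nitrogen.

So I ask about the transition state. How long is each of the four bonds there? Is H4 nearer O4 or nearer O8? The optimised structure shows O4-C9 at 2.09 Å and H4-O8 at 1.10 Å and C9-N6 at 1.51 Å and O4-H4 at 1.35 Å in the transition structure. My yardsticks for the forming bonds are an O4-C9 distance of 1.36 Å in the path's last minimum and an H4-O8 distance of 0.98 Å at the path's product end. My yardsticks for the breaking bonds are a C9-N6 distance of 1.46 Å at the reactant end and an O4-H4 distance of 1.00 Å in the path's first minimum.

Lengths alone are one measure. I want a second one. Bond orders are Wiberg values, by GFN2-xTB. What bond orders go with these lengths? At O4 I find O4-C9 with a bond order of 0.26 at the saddle and O4-H4 with a bond order of 0.26. At O8 and N6 I find H4-O8 with a bond order of 0.57 and C9-N6 with a bond order of 0.87.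

I move on to the energy. How high does the barrier lie? The zero is the path's first minimum, with gas-phase electronic energy; at the reactant end the molecules lie together as a single complex. OrbMol v2 (a neural network potential) yielded geometries and energies. The potential imitates ωB97M-V/def2-TZVPD. A small network taught on like steps at the potential's target DFT level adjusted the electronic energies and left the geometries unchanged. The calculation gives this step a barrier that comes to 6.9 kcal/mol. Where does the step finish? Computed, it has a -17.2 kcal/mol reaction energy between the path's two minima, with the products together as one complex. The barrier starts from a single arrangement and conformer of the partners, and a lower one is not ruled out. Electronic energies contain no zero-point energy, while a hydrogen moves in this step. The drawing leaves out a hydrogen bond from the former H4 to a nitrogen (three bonds from O4), present at the end. The path ends with the pyridine off the carbon, and a shallow adduct in between cannot be ruled out at the reference level.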